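The acetamido member is drawn as `[CH2:7]=[NH+:4][CH2-:2].CC(=O)N[CH:3]=[CH2:9]>>CC(=O)N[C@H:3]1[CH2:2][NH:4][CH2:7][CH2:9]1`, and the tert-butyl member as `[CH2:7]=[NH+:4][CH2-:2].CC(C)(C)[CH:3]=[CH2:9]>>CC(C)(C)[C@H:3]1[CH2:2][NH:4][CH2:7][CH2:9]1`. The two reactions shown share their class: either one, taken from left to right as drawn, is a 1,3-dipolar cycloaddition of an azomethine ylide to an alkene.

One group is exchanged between the two members: C3 bears an acetamido group in the acetamido member and a tert-butyl group in the tert-butyl member. The left-hand side of each reaction holds two molecules, the ylide with the chain C7, N4, C2 and the alkene with its double bond between C3 and C9. The right-hand side holds one molecule, a five-membered ring of C3, C2, N4, C7 and C9. On this side C7-C9 is a new bond and C2-C3 is a new bond. C7-N4 drops to a single bond and C9-C3 drops to a single bond, and the formal charges on N4 and C2 are gone. The exchanged group stands directly on C3, an atom whose bonds change: on the left-hand side on an alkene carbon, on the right-hand side on the ring carbon between C2 and C9.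

Lower means further towards the negative; at 1.0 kcal/mol or less apart, two reaction energies are too close to call; what is compared throughout is the reaction energy at B3LYP-D3(BJ)/def2-SVP in the gas phase; for both members the reaction energy is taken between the separate, relaxed molecules of the two sides, right-hand side less left-hand side; neither kind of energy has structures of its own: structures and harmonic frequencies are those of B3LYP-D3(BJ)/def2-SVP; free energy is meant at 298.15 K, with each molecule as an ideal gas at 1 atm; a product that is one molecule has less free motion than the two reactants had, and only the free energy counts that loss of entropy. In electronic energy, -64.1 kcal/mol is computed as the reaction energy of the acetamido member, -65.5 kcal/mol as that of the tert-butyl member; the two differ by 1.4 kcal/mol, with the tert-butyl member the lower. The reaction energies in free energy are -44.5 kcal/mol (the acetamido member) and -46.5 kcal/mol (the tert-butyl member); the difference comes to 2.0 kcal/mol, and the lower value belongs to the tert-butyl member. The tert-butyl member's reaction energy less the acetamido member's equals the energy of an exchange on paper, in which the tert-butyl member's reaction runs forwards and the acetamido member's backwards. Between electronic energy and free energy the shifts in reaction energy are +19.6 kcal/mol for the acetamido member, +19.0 kcal/mol for the tert-butyl member; the difference was -1.4 kcal/mol and becomes -2.0 kcal/mol: a change of 0.6 kcal/mol. Within the class (381 counted pairs from 354 reactions), signs aside, the median is 18.6 kcal/mol for a reaction energy's shift and 0.5 kcal/mol for a difference's change, and 1.0 kcal/mol bounds the change in eight pairs out of ten; a lower member can be named in electronic energy in 298 pairs: in free energy the same member is lower in 278, the other in none, and the call is too close in 20; this pair was itself counted. Given a further pair from this class, take the difference in free energy to be its value in electronic energy: within 1.0 kcal/mol of that value eight times out of ten; of the 298 ranked pairs the ranking survives in 278; the 0.5 kcal/mol of a difference compares with 18.6 kcal/mol for a reaction energy on its own: at least double; the accuracy of the harmonic treatment is not what these counts test. Held against that rule, this pair's difference changes by 0.6 kcal/mol, within the rule's 1.0 kcal/mol; the ranking is the same both times: the tert-butyl member lies lower in electronic energy and in free energy.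

How often such an estimate holds was counted on some computed cases of the class; for further cases it may hold less often.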